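`O[N:7]=[C:8]1C[CH2:1]C1`

Two bonds carry this step: C1-H1 breaks and N7-H1 forms, which moves a hydrogen across the four-membered carbon ring of the oxime `ON=C1CCC1` from the carbon opposite the oxime carbon to the nitrogen. In labelled form the step is `O[N:7]=[C:8]1C[CH2:1]C1>>O[NH:7][C+:8]1C[CH-:1]C1`. As drawn, the product `O[NH:7][C+:8]1C[CH-:1]C1` has a formal negative charge on C1 and a formal positive charge on C8. The N7-C8 bond, double in the reactant, drops to a single bond in the drawn product. N7 keeps its hydroxyl group throughout.

The structures raise two questions for a review of this case. How high is the saddle point above the oxime, and where does the charge-separated product lie? And how does each number depend on the level at which it is evaluated? The convention comes ahead of any energy: the level is B3LYP-D3(BJ)/def2-SVP in the gas phase and the energies are given in electronic energy, unless something else is named; a barrier is counted from the minimum at the reactant end of the path. On its own geometries the optimisation level yields a 97.9 kcal/mol barrier in electronic energy above the minimum at the reactant end of the path at B3LYP-D3(BJ)/def2-SVP in the gas phase. For the product end of the path the same treatment returns a reaction energy of 86.1 kcal/mol in electronic energy between the minima at the two ends of the path at B3LYP-D3(BJ)/def2-SVP in the gas phase.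

The other levels enter as single points on the optimised saddle point and minima. The nearest in name leaves out the dispersion correction and gives a 98.3 kcal/mol barrier in electronic energy above the minimum at the reactant end of the path at B3LYP/def2-SVP//B3LYP-D3(BJ)/def2-SVP in the gas phase. As for the correction itself, at B3LYP-D3(BJ)/def2-SVP, in electronic energy, the D3(BJ) dispersion term moves the barrier, counted from the minimum at the reactant end of the path, by 0.4 kcal/mol, which counts as about the same. The reaction energy is then a reaction energy of 86.4 kcal/mol in electronic energy between the minima at the two ends of the path at B3LYP/def2-SVP//B3LYP-D3(BJ)/def2-SVP in the gas phase.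

Next in the series is a level with another functional and a triple-zeta basis set, where the calculation finds a 97.4 kcal/mol barrier in electronic energy above the minimum at the reactant end of the path at M06-2X/def2-TZVP//B3LYP-D3(BJ)/def2-SVP in the gas phase. Against the optimisation level, in electronic energy in the gas phase, the change from B3LYP-D3(BJ)/def2-SVP to M06-2X/def2-TZVP//B3LYP-D3(BJ)/def2-SVP moves the barrier, counted from the minimum at the reactant end of the path, by 0.5 kcal/mol, which counts as about the same. It is accompanied by a reaction energy of 87.8 kcal/mol in electronic energy between the minima at the two ends of the path at M06-2X/def2-TZVP//B3LYP-D3(BJ)/def2-SVP in the gas phase.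

The remaining level in the set supplies a 98.2 kcal/mol barrier in electronic energy above the minimum at the reactant end of the path at ωB97M-V/def2-TZVP//B3LYP-D3(BJ)/def2-SVP in the gas phase and a reaction energy of 89.7 kcal/mol in electronic energy between the minima at the two ends of the path at ωB97M-V/def2-TZVP//B3LYP-D3(BJ)/def2-SVP in the gas phase. For the barrier, in electronic energy in the gas phase, the change from B3LYP-D3(BJ)/def2-SVP to ωB97M-V/def2-TZVP//B3LYP-D3(BJ)/def2-SVP moves the barrier, counted from the minimum at the reactant end of the path, by 0.3 kcal/mol, which counts as about the same.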